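`Fc1cccc([C:2](=[CH:10]/[CH:5]=[CH2:11])/[CH:7]=[CH:8]\[CH3:6])c1`

A methyl group, C6, stands at one end of an open chain of seven carbons, a methylene end, C11, stands at the other, and a meta-fluorophenyl ring is bonded to C2 in the middle of that chain: `Fc1cccc([C:2](=[CH:10]/[CH:5]=[CH2:11])/[CH:7]=[CH:8]\[CH3:6])c1>>Fc1cccc([C:2](/[CH:10]=[CH:5]\[CH3:11])=[CH:7]/[CH:8]=[CH2:6])c1`

The step drawn here, read from left to right, is a [1,7]-sigmatropic hydrogen shift.

What lies between the two reacting carbons? From C6 the chain runs through C8, C7, C2, C10 and C5 to C11. Double bonds are drawn at C7-C8, C2-C10 and C5-C11, so the reactant is a triene with the methyl group on its C8 end. C8, C7, C10 and C5 each bear one hydrogen and no other group. As drawn, C2 and C6 stand on the same side of the C7-C8 double bond.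

Which bonds to hydrogen change? The H6-C6 bond breaks and the new H6-C11 bond forms. The aryl ring and its fluorine stand outside the list of bonds that change.

What becomes of the double bonds? C6-C8 rises to a double bond, as do C7-C2 and C10-C5. C8-C7 drops to a single bond, as do C2-C10 and C5-C11.

What is new in the product? C11 now bears three hydrogens, the former H6 among them, and C6 has become a methylene end with two. C2 and C11 stand on the same side of the new C10-C5 double bond. Read without its labels, the product is the same compound as the reactant: `C=C/C=C(\C=C/C)c1cccc(F)c1`

Both barriers are electronic energies in the gas phase, counted from the reactant at its lowest located minimum, on geometries from B3LYP-D3(BJ)/def2-SVP.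

From B3LYP/def2-SVP to B3LYP-D3(BJ)/def2-SVP this step's barrier goes from 21.8 kcal/mol to 20.8 kcal/mol: by -1.0 kcal/mol.

In its class, 210 steps computed alike, the same change comes to -2.5 kcal/mol in the median and to between -4.8 kcal/mol and -1.0 kcal/mol in eight of ten: this step lies at the upper edge of that span.

Add the class's median to a barrier at B3LYP/def2-SVP: in eight of ten or more of these steps the sum lay within 2.3 kcal/mol of the barrier at B3LYP-D3(BJ)/def2-SVP; on a next step of the class allow for as much.

For this step the sum is 19.3 kcal/mol and the barrier at B3LYP-D3(BJ)/def2-SVP 20.8 kcal/mol: 1.5 kcal/mol apart, within the allowance; taken as it is, the barrier at B3LYP/def2-SVP misses that at B3LYP-D3(BJ)/def2-SVP by 1.0 kcal/mol; this step is itself among the 210 steps counted.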